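The bonds that have to be made and broken are read from the labels of the reaction `CC[C:9]1=[C:4](C)[N:1](C)[C:2](=[O:8])[C:3]1=O>>CC[C:9](/[C:4](C)=[N:1]/C)=[C:3]=O.[C-:2]#[O+:8]`. As drawn, from left to right, this step is a loss of carbon monoxide from a pyrrole-2,3-dione to an imidoylketene. Two bonds break, N1-C2 and C2-C3, and no two atoms that stand apart in the reactant become bonded in the products. The reactant is a five-membered ring of one nitrogen and four carbons. N1 bears a methyl group and links C2 to C4. C4 carries another methyl group and a double bond to C9, and C9 bears an ethyl group and is joined to C3. C2 and C3 are adjacent carbonyl carbons: C2 is double-bonded to O8, and C3 is double-bonded to an oxygen without a label. One product is carbon monoxide, made up of C2 and O8, drawn with a triple bond between them, a formal negative charge on C2 and a formal positive charge on O8. The other product is an open chain. In it, N1-C4 rises to a double bond, which gives an imine unit, and C3-C9 rises to a double bond, which gives a ketene unit ending in the oxygen on C3. C9-C4 drops to a single bond and links these two units. The two levels differ in how the energy is computed, not in the structures: the geometries are those of B3LYP-D3(BJ)/def2-SVP; by reaction energy is meant the difference between the separate, relaxed molecules of the two sides; all energies are electronic energies in the gas phase. The reaction energy of this step is 39.6 kcal/mol at B3LYP/def2-SVP, 43.4 kcal/mol at B3LYP-D3(BJ)/def2-SVP: a shift of +3.8 kcal/mol. Over 226 counted steps of this class, the same change of level shifts the reaction energy by +3.9 kcal/mol in the median, by +3.4 kcal/mol to +4.2 kcal/mol in eight of ten; this step is among those counted and lies inside that span. With a further step of this class in hand, add 3.9 kcal/mol to the value at B3LYP/def2-SVP, and the result estimates that step's reaction energy at B3LYP-D3(BJ)/def2-SVP; 0.5 kcal/mol is the margin, that span's farthest reach from its median; it is the shift's spread that the margin measures: how near either level comes to the true value is another matter. Worked on this step, 39.6 kcal/mol plus 3.9 kcal/mol makes 43.5 kcal/mol; the calculation at B3LYP-D3(BJ)/def2-SVP has 43.4 kcal/mol; the two values lie 0.1 kcal/mol apart, inside the margin. This step's reaction energy is better taken from ωB97M-V/def2-TZVP, which on the same geometries gives +33.2 kcal/mol.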